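How does this alkyne add across the ring, and how high is the climb?

Begin with the groups on the reacting atoms. In the ring `C[c:7]1[n:4][n:8][cH:1][n:9][n:10]1`, which has six atoms, four of them nitrogen, C7 carries a methyl group and C1 carries a hydrogen. C7 stands between N4 and N10, and C1 stands between N8 and N9. In the alkyne `CO[C:3]#[CH:6]`, C3 carries the methoxy group and C6 carries a hydrogen.

The whole step as drawn is `C[c:7]1[n:4][n:8][cH:1][n:9][n:10]1.CO[C:3]#[CH:6]>>CO[C:3]1=[CH:6][C@:7]2(C)[N:4]=[N:8][C@H:1]1[N:9]=[N:10]2`. Two bonds form, C7-C6 and C1-C3. In the product as drawn, N4-N8 and N10-N9 each rise to a double bond, while C7-N4, C7-N10, N8-C1 and N9-C1 each drop to a single bond, and C3-C6 drops from a triple to a double bond.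

As drawn, from left to right, this step is a Diels-Alder reaction of an azine with an alkyne.

From these structures alone, one would expect electrons to flow from the alkyne into the ring. The forecaster reasoned that the four nitrogens would drain the ring and that the methoxy oxygen would push density onto C6. The forecaster reasoned that C7-C6 would develop before C1-C3 because that order would leave positive character on C3, next to the oxygen. It concluded that both bonds would be partly made at one transition state, and that the path would run in one stage. The forecaster expected a transition state of central character. It reasoned that the methyl group on the ring should slow the step and that the methoxy group should help, and it put a figure on the barrier above the complex.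

Now to the calculation. The setting, unless another is named: electronic energy, B3LYP-D3(BJ)/def2-SVP, the gas phase, with a barrier measured from the complex of the two partners. Charges are IAO charges and bond orders are Wiberg bond orders in the IAO basis.

Watch the pairs C7 and C6, C1 and C3. 3% of the way along the stretch of the path in which the bonds change, the electronic energy at B3LYP-D3(BJ)/def2-SVP in the gas phase lies 12.4 kcal/mol above the complex of the two partners; C7-C6 measures 2.58 Å (bond order 0.06), C1-C3 measures 2.58 Å (0.06).

How high is the climb? The calculation arrives at a barrier that comes to 22.0 kcal/mol in electronic energy above the complex of the two partners at ωB97M-V/def2-TZVP//B3LYP-D3(BJ)/def2-SVP in the gas phase. The path's own profile carries a barrier that comes to 20.6 kcal/mol in electronic energy above the complex of the two partners at B3LYP-D3(BJ)/def2-SVP in the gas phase. The blind forecast of 21.0 kcal/mol for the barrier in electronic energy above the complex of the two partners at B3LYP-D3(BJ)/def2-SVP in the gas phase proved 0.4 kcal/mol too high, which counts as a hit.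

Where does the transition state lie? The transition state is reached at 41% of the stretch of the path in which the bonds change. The blind forecast that the transition state would be central does not hold: early or late is judged here by the bond orders: on average the two forming bonds have come 29% of their way at the transition state (early under 40%, late over 60%), which makes it early; the place on the way, in per cent of the stretch, is a second measure.

And do C7-C6 and C1-C3 change together or one after the other? C7-C6 is half changed at 56% of the stretch of the path in which the bonds change, and C1-C3 is half changed at 55% of that stretch. As for the sequence, the blind forecast that C7-C6 would change before C1-C3 along the path stays open: the calculation does not settle it.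

The forecast that the path would run in one stage holds: the path has a single stage.

Return now to C7-C6 and C1-C3. 77% of the way along the stretch of the path in which the bonds change, the electronic energy at B3LYP-D3(BJ)/def2-SVP in the gas phase lies 6.1 kcal/mol below the complex of the two partners; C7-C6 measures 1.85 Å (bond order 0.78), C1-C3 measures 1.76 Å (0.79).

The path goes on beyond the point at 77% of that stretch: the energy there is still 34.3 kcal/mol above the minimum at the product end of the path. The step has a reaction energy that comes to -40.4 kcal/mol in electronic energy between the minima at the two ends of the path at B3LYP-D3(BJ)/def2-SVP in the gas phase.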